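What sits on the atoms of the ring? In `CC(C)[c:3]1[n:7][n:9](C)[c:6](=O)[o:4]1>>CC(C)[C:3]#[N+:7][N-:9]C.O=[C:6]=[O:4]` an isopropyl group stands on C3, a methyl group stands on N9, and C6 carries an exocyclic oxygen through a double bond.

The step drawn here, read from left to right, is a loss of carbon dioxide from a 1,3,4-oxadiazol-2(3H)-one to a nitrile imine.

How is the ring built? Five atoms make it up, joined in the sequence C3, N7, N9, C6, O4, and O4 is bonded to C3 to close it.

Which bonds are lost? Two bonds break, C3-O4 and N9-C6, and none forms. The ring is cut at two places, which gives two molecules.

Where do the ring atoms end up? C6 and O4 are part of `O=[C:6]=[O:4]`, and C6-O4 rises to a double bond there, so C6 has two double bonds to oxygen. C3, N7 and N9 make up the open chain of `CC(C)[C:3]#[N+:7][N-:9]C`, drawn with a triple bond C3-N7, a formal positive charge on N7 and a formal negative charge on N9.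

A barrier is counted from the reactant at its lowest located minimum; the geometries are those optimised in the gas phase, and a solvent model enters by single-point energies on them; every barrier here is an electronic energy at B3LYP-D3(BJ)/def2-SVP.

From a conductor-like polarizable continuum model of acetonitrile to the SMD (solvation model based on density) continuum model of acetonitrile this step's barrier goes from 49.0 kcal/mol to 50.0 kcal/mol: a change of +1.0 kcal/mol.

Taking the 111 counted steps of the class together, the barrier shifts by a median of +0.5 kcal/mol, in eight of ten steps by +0.2 kcal/mol to +0.8 kcal/mol; this step is one of the counted; it lies above that span.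

When a further step of the class is taken up, the barrier in the SMD model of acetonitrile is estimated as the one in the conductor-like model of acetonitrile plus 0.5 kcal/mol; the margin that goes with the estimate is 0.3 kcal/mol, the farthest that the span runs from its median; no error of a continuum model is in that margin, only the spread of the shift; with 0.3 kcal/mol of margin on 0.5 kcal/mol, eight cases of ten share the sign of the shift, while its size runs from +0.2 kcal/mol to +0.8 kcal/mol.

Worked through for this step, 49.0 kcal/mol plus 0.5 kcal/mol equals 49.5 kcal/mol; the barrier computed in the SMD model of acetonitrile is 50.0 kcal/mol, and that leaves 0.5 kcal/mol, outside the margin; with nothing added the gap would be 1.0 kcal/mol.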